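Let's begin at the reactant end of the path, before any bond has started to change. What do you have in front of you? A single molecule, `[N-]=[N+]=CC(=O)CCBr`, and with labels on the reacting atoms the whole reaction as drawn is `O=[C:4]([CH:7]=[N+:9]=[N-:5])[CH2:6]CBr>>[N:5]#[N:9].O=[C:4]=[CH:7][CH2:6]CBr`. The step drawn here, read from left to right, is a Wolff rearrangement.

Now take the reactant atom by atom, and do it with your pencil on the labels. C4 is the carbonyl carbon. It holds its oxygen by a double bond, and its two other neighbours are C7 and C6. C7 is the diazo carbon: it bears one hydrogen and is doubly bonded, as drawn, to N9. N9 carries the formal plus charge and is doubly bonded in turn to N5, the terminal nitrogen, which carries the formal minus charge. C6 is a methylene carbon, and from it the chain runs on to a second methylene carbon, the one that holds the bromine.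

Which bonds have to change to reach the right-hand side? Compare the two sides and you find one bond that forms, C6-C7, and two that break, C6-C4 and C7-N9. Put in words, C6 starts on C4 and ends on C7. What travels, then? The whole bromoethyl chain, attached through C6, goes from the carbonyl carbon to the diazo carbon next door.

What becomes of the other atoms? Once C7-N9 breaks, N9 and N5 leave as `N#N`, and the link between them ends as a triple bond. C4-C7, a single bond as drawn, rises to a double bond. C4 keeps its oxygen, and the second product is the ketene `O=[C:4]=[CH:7][CH2:6]CBr`: the oxygen is double-bonded to C4, C4 is double-bonded to C7, and C7 bears its hydrogen and C6. Neither product has a formal charge as drawn.

And what sits at the reacting atoms? On C4 there is the oxygen, on C7 the hydrogen, and on C6 two hydrogens and the carbon that holds the bromine. The bromine stands one carbon away from C6, and its own bond to carbon is the same on both sides.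

How far a bond has come means the share that it has made of its change in Wiberg bond order between the path's two ends; energies are electronic, at B3LYP-D3(BJ)/def2-SVP, in the gas phase, counted from the minimum at the reactant end of the path. 44.4 kcal/mol up to the saddle point, -23.7 kcal/mol from end to end of the path. At the saddle point C6-C7 measures 2.22 Å (bond order 0.18), C6-C4 measures 1.61 Å (bond order 0.78) and C7-N9 measures 2.19 Å (bond order 0.22). On the mean the three forming and breaking bonds have come 40% of their way at the saddle point; the 90 steps of its class computed alike show a median of 40%, eight of ten between 39% and 41%: this step lies at that median. These steps split at their median reaction energy, -23.2 kcal/mol: the more downhill half has its saddle points at a median of 40%, the other half at 40%: within a point of each other: in this class the two halves do not part; this step is of the more downhill half. The 87 classes computed alike, cut in three by their median reaction energies: in the most downhill third (-107.9 kcal/mol to -31.5 kcal/mol) the classes' saddle points lie at a median of 27%, in the middle third at 39%, in the third at the uphill end (-9.5 kcal/mol to +39.7 kcal/mol) at 51%; this step's class, at -23.2 kcal/mol, is of the middle third; for related steps textbooks know this direction, the more downhill the earlier the saddle point, as the Hammond postulate. Eight of ten or more of the steps of this step's class keep within one point of its median; allow for as much on a next step of the class. With the geometries unchanged, a better level, ωB97M-V/def2-TZVP, gives this step a barrier of 34.4 kcal/mol and a reaction energy of -33.9 kcal/mol. At ωB97M-V/def2-TZVP the median reaction energy for this step's class would be about -33 kcal/mol in place of -23.2 kcal/mol.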